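Asked for: the course of the step `N#C[C:8]1=[CH:6][CH2:10][S:9](=O)(=O)[CH2:1][CH:7]=[CH:3]1>>N#C/[C:8]([CH:6]=[CH2:10])=[CH:3]/[CH:7]=[CH2:1].O=[S:9]=O` along its path, the place of its transition state and the height of its barrier.

At the reactant end of the path the ring is closed and every bond of the drawn reactant stands. The reactant is a seven-membered ring of six carbon atoms and one sulfur atom. S9 carries two oxygen atoms and is joined to two methylene carbons, C10 and C1. C10 is bonded to C6, and C6 is doubly bonded to C8, the ring carbon that bears the cyano group. On the other side, C1 is bonded to C7, C7 is doubly bonded to C3, and C3 is singly bonded to C8. C6, C7 and C3 each carry one hydrogen, and C8 carries none.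

As drawn, two bonds break: C10-S9 and C1-S9. Sulfur leaves with its two oxygen atoms as sulfur dioxide, and the six carbons remain as an open chain with the cyano group on C8. Read along that chain, the carbons run C10, C6, C8, C3, C7, C1, with C10 and C1 as its two ends. In the drawn product, C10-C6 rises to a double bond, C8-C3 rises to a double bond, and C7-C1 rises to a double bond. C6-C8 drops to a single bond, and C3-C7 drops to a single bond.

The step drawn here, read from left to right, is a cheletropic loss of sulfur dioxide from a 2,7-dihydrothiepine 1,1-dioxide to a hexa-1,3,5-triene whose middle double bond is cis along the chain.

By bond order is meant the Wiberg bond order in the IAO basis, by charge the IAO charge. Energies are given in electronic energy at B3LYP-D3(BJ)/def2-SVP in the gas phase, unless something else is named, and a barrier is counted from the minimum at the reactant end of the path. The atoms to watch on the climb are S9 and its carbon neighbours, C10 and C1. 26% into the stretch of the path in which the bonds change, the electronic energy at B3LYP-D3(BJ)/def2-SVP in the gas phase stands at 14.9 kcal/mol above the minimum at the reactant end of the path; C10-S9 is 2.23 Å long (bond order 0.44), C1-S9 is 2.03 Å long (0.57).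

Where does the transition state lie? The transition state lies at 47% of the stretch of the path in which the bonds change. How far have the bond changes come there? Judged by how far the bond changes have come at the transition state, 65% on average (under 40% early, over 60% late), the transition state is late; the per cent of the stretch says where it lies on the way, which is another measure. How high is that transition state? The calculation gives a barrier of 20.1 kcal/mol in electronic energy above the minimum at the reactant end of the path at B3LYP-D3(BJ)/def2-SVP in the gas phase. Beside it stands a barrier of 36.9 kcal/mol in electronic energy above the minimum at the reactant end of the path at ωB97M-V/def2-TZVP//B3LYP-D3(BJ)/def2-SVP in the gas phase. The path runs in one stage.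

Past the transition state the bonds to read are again C10-S9 and C1-S9. 98% into the stretch of the path in which the bonds change, the electronic energy at B3LYP-D3(BJ)/def2-SVP in the gas phase stands at 15.4 kcal/mol above the minimum at the reactant end of the path; C10-S9 is 2.93 Å long (bond order 0.03), C1-S9 is 2.78 Å long (0.07). At 98% of that stretch the path is not yet at its end: the energy there lies 3.7 kcal/mol above the minimum at the product end of the path. The step has a reaction energy of 11.7 kcal/mol in electronic energy between the minima at the two ends of the path at B3LYP-D3(BJ)/def2-SVP in the gas phase. This step's reaction energy is better taken from ωB97M-V/def2-TZVP, which on the same geometries gives +21.5 kcal/mol.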